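Start with the frontier orbitals of the two molecules in this step: `[CH:9]#[N+:2][CH2-:4].FC(F)(F)[N:8]=[CH2:7]>>FC(F)(F)[N:8]1[CH2:4][N:2]=[CH:9][CH2:7]1`. Here partner A is `[CH:9]#[N+:2][CH2-:4]`, which bears N2, C4 and C9, and partner B is `[CH2:7]=[N:8]C(F)(F)F`, which bears C7 and N8. The calculation places the HOMO of partner A at -5.8 eV at B3LYP-D3(BJ)/def2-SVP and the LUMO of partner A at -0.5 eV at B3LYP-D3(BJ)/def2-SVP. For the second molecule it places the HOMO of partner B at -8.4 eV at B3LYP-D3(BJ)/def2-SVP and the LUMO of partner B at -1.7 eV at B3LYP-D3(BJ)/def2-SVP. Which pairing of a filled with an empty orbital has the narrower gap? The gap from the HOMO of partner A to the LUMO of partner B at B3LYP-D3(BJ)/def2-SVP, 4.1 eV, is smaller than the gap from the HOMO of partner B to the LUMO of partner A at B3LYP-D3(BJ)/def2-SVP, 7.9 eV.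

The step drawn here, read from left to right, is a 1,3-dipolar cycloaddition of a nitrile ylide to an imine.

Now the structures. In partner A, C4 is a methylene end with a formal negative charge, N2 carries the formal positive charge, and C9 is a terminal carbon triple-bonded to N2. In partner B, C7 is a methylene carbon double-bonded to N8, and N8 bears the trifluoromethyl group. C9-C7 forms and C4-N8 forms, C7-N8 drops to a single bond, and the triple bond of partner A becomes a double bond. The product is a five-membered ring.

How far have the two new bonds come at the saddle point, and in how many stages do the bonds change? The optimised structure has 2.22 Å for C9-C7 and 2.69 Å for C4-N8 at the transition state. The charges are IAO charges and the bond orders are of Wiberg's kind, in the IAO basis, at B3LYP-D3(BJ)/def2-SVP. The same structure has a C9-C7 bond order of 0.32 at the transition state and a C4-N8 bond order of 0.13. The two forming bonds have made 18% of their change in bond order on average, and the saddle point is early. Along the path C4-N8 lags behind C9-C7, and along the path the bonds change in one stage. What of the bonds already present in the partners? They stand at a C7-N8 bond order of 1.62 at the transition state and an N2-C4 bond order of 1.60.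

Which way does charge move? Partner A has given up 0.24 e of charge at the transition state, and partner B has taken up 0.24 e of charge at the transition state.

What does it cost to bend each partner into shape, and what comes back? For the energies, barriers are counted from the separated molecules; unless something else is named they are given in electronic energy, in the gas phase, at B3LYP-D3(BJ)/def2-TZVP//B3LYP-D3(BJ)/def2-SVP. The electronic distortion energy of partner A at B3LYP-D3(BJ)/def2-SVP in the gas phase, 5.5 kcal/mol, and that of partner B, 5.9 kcal/mol, are about the same. Against that cost stands an electronic interaction energy of -17.2 kcal/mol between the two distorted partners at the transition state at B3LYP-D3(BJ)/def2-SVP in the gas phase.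

How high, then, is the saddle point? The calculation gives a barrier of -3.8 kcal/mol in electronic energy above the separated molecules at B3LYP-D3(BJ)/def2-TZVP//B3LYP-D3(BJ)/def2-SVP in the gas phase. Beside it stands a barrier of 2.0 kcal/mol in electronic energy above the complex of the two partners at B3LYP-D3(BJ)/def2-TZVP//B3LYP-D3(BJ)/def2-SVP in the gas phase. The separated molecules first bind to a complex that lies 5.8 kcal/mol below them; the saddle point lies above that complex and below the separated molecules: hence the minus sign.

Where does the step end? It ends with a reaction energy in electronic energy between the separate, relaxed molecules of the two sides at B3LYP-D3(BJ)/def2-TZVP//B3LYP-D3(BJ)/def2-SVP in the gas phase that comes to -63.4 kcal/mol. B3LYP-D3(BJ)/def2-TZVP puts this step's reaction energy too high: on the same geometries ωB97M-V/def2-TZVP gives -73.3 kcal/mol.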